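How high is the barrier for moving this hydrogen onto palladium? Here is the step, drawn from start to end: `[Pd+:5]<-1([C@H:4](C(OC)=O)[CH2:6]c2nc3ccc(OC)cc3cc2/C=C2/C(=O)NC(S2)=O)<-[P:1](c2ccccc2)(c2ccccc2)CC[P:2]1(c1ccccc1)c1ccccc1>>[PdH+:5]<-1<-2(<-[P:2](c3ccccc3)(c3ccccc3)CC[P:1]2(c2ccccc2)c2ccccc2)<-[CH:6](c2nc3ccc(OC)cc3cc2/C=C2/C(=O)NC(S2)=O)=[CH:4]1C(=O)OC`

Geometries and energies were produced by OrbMol v2, which is a neural network potential. First, what sits on the metal? At the start Pd5 holds bis(diphenylphosphino)ethane. The remaining site in the drawing goes to C4, which bears a methyl ester and is bonded to C6. Besides H6, C6 bears a quinoline ring with a methoxy group on its benzo half. Next to that attachment point, the quinoline carries an alkene leading to a thiazolidinedione ring, which holds one sulfur, one nitrogen and two carbonyl groups. None of those ring atoms has a label, and the moving atoms lie elsewhere. The step is the loss of a beta hydrogen from a cationic palladium alkyl to the metal. In the drawing Pd5-H6 forms while C6-H6 breaks; C6 joins Pd5 as part of the bound alkene.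

The drawing still leaves some things open. Does anything hold H6 to the metal before it moves? At the start H6 and C6 are held by Pd5 in an agostic contact, which the drawing omits. Which atoms stand opposite the two phosphorus atoms? At the start C4 stands across Pd5 from P1, at the end the former H6 from P2; rearranged forms were left out.

Now the shape at the three points, beginning with the moving hydrogen. C6-H6 passes from 1.18 Å at the start to 1.71 Å in the transition structure, and at the saddle point Pd5-H6 is 1.59 Å, at the end 1.57 Å. Then the carbon framework. Pd5-C6 is 2.29 Å at the start and 2.24 Å in the transition structure. Pd5-C4 runs from 2.06 Å at the start to 2.16 Å at the transition state and to 2.28 Å at the end. At the transition state C4-C6 is 1.41 Å; it is 1.49 Å at the start and 1.37 Å at the end. Last, the phosphorus atoms. Pd5-P2 reads 2.31 Å in the transition state, against 2.24 Å at the start and 2.34 Å at the end, and at the saddle point Pd5-P1 is 2.27 Å; it is 2.33 Å at the start and 2.24 Å at the end.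

This is a single step of the cycle, from a complex treated as already formed. How do the alkene substituents lie at the end? At the end the two groups on the bound alkene stand on opposite sides of the double bond.

On to the energies. OrbMol v2 aims to copy ωB97M-V/def2-TZVPD, and a small network trained at that level on like steps corrected its electronic energies. What charge does the complex carry? The complex is a singly charged cation, treated without a counterion. Numbers mean gas-phase electronic energy, measured from the starting minimum. The path passes through a saddle point 5.1 kcal/mol above the start. The barrier rests on a single starting conformer. The step ends 2.4 kcal/mol above its start. One barrier of the step, forward or back, lies near the method's error. The electronic energies contain no zero-point energy, and a hydrogen moves in this step.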